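`O=[N+]([O-])/[CH:7]=[CH:9]/[CH:5]=[CH2:1].N#C/[CH:3]=[CH:2]\C#N`

What does it do to the barrier of this cycloaddition when the group on C7 of the diene is a nitro group in one member and a methyl group in the other?

The two dienes are `[CH2:1]=[CH:5]/[CH:9]=[CH:7]/[N+](=O)[O-]` and `[CH2:1]=[CH:5]/[CH:9]=[CH:7]/C`. Each carries its varied group directly on C7, an atom that gains a bond to C2. The other diene carbons, C1, C5 and C9, bear hydrogen alone. The partner in both members is `N#C/[CH:3]=[CH:2]\C#N`, with one cyano group on C2 and one on C3. C1-C3 and C7-C2 form, C5-C9 rises to a double bond, and C1-C5, C9-C7 and C3-C2 drop to single bonds.

The forecaster reasoned that the barrier should depend mainly on how much electron density the diene can give to a partner made poor by its two cyano groups. The forecaster expected the methyl group to raise the filled frontier orbital of the diene and to tighten its match with the empty orbital of the partner. The forecaster expected the nitro group to drain density from C7 and to pull that filled orbital down, which would leave two acceptors in a poor match. The forecaster concluded that the methyl member would have the lower barrier and ventured a figure for the gap.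

What follows is electronic energy at ωB97M-V/def2-TZVP on geometries from B3LYP-D3(BJ)/def2-SVP in the gas phase wherever nothing else is named, with each barrier counted from the separated molecules. The blind forecast that the methyl member would have the lower barrier holds: the barrier in electronic energy above the separated molecules at ωB97M-V/def2-TZVP//B3LYP-D3(BJ)/def2-SVP in the gas phase for the nitro member, 20.3 kcal/mol, is higher than that for the methyl member, 15.5 kcal/mol. On the size of the gap, the blind forecast of 5.0 kcal/mol for the gap by which the methyl member would lie below the other, both barriers taken in electronic energy above the separated molecules at ωB97M-V/def2-TZVP//B3LYP-D3(BJ)/def2-SVP in the gas phase, came out 0.2 kcal/mol too large, which counts as a hit. Expressed from one member to the other, the barrier in electronic energy above the separated molecules at ωB97M-V/def2-TZVP//B3LYP-D3(BJ)/def2-SVP in the gas phase of the nitro member lies 4.8 kcal/mol above that of the methyl member.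

The bond to ask about next is C7-C2, the one at the atom that carries the varied group. C7-C2 at the transition state of the methyl member, 2.32 Å, is longer than that bond at the transition state of the nitro member, 2.28 Å. Within each member the two new bonds can then be set side by side: C7-C2 at the transition state of the nitro member, 2.28 Å, is longer than C1-C3, 2.20 Å, and C7-C2 at the transition state of the methyl member, 2.32 Å, is longer than C1-C3, 2.19 Å.

Bond orders are Wiberg bond orders in the IAO basis, at B3LYP-D3(BJ)/def2-SVP. In those terms, the two members are about the same in the C1-C3 distance, the share of its change in bond order that C1-C3 has made and the share of its change in bond order that C7-C2 has made, all at the transition state. As to the position along the path, the transition state is early in both members.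

Where the step ends is the next question, and here the reaction energy in electronic energy between the separate, relaxed molecules of the two sides at ωB97M-V/def2-TZVP//B3LYP-D3(BJ)/def2-SVP in the gas phase for the nitro member, -44.1 kcal/mol, is higher than that for the methyl member, -48.3 kcal/mol. Finally, the barriers once more: the barrier in electronic energy above the separated molecules at B3LYP-D3(BJ)/def2-SVP in the gas phase for the methyl member, 10.0 kcal/mol, is lower than that for the nitro member, 14.3 kcal/mol.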